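`OC1C[N:6]2[O:9][CH:1]2N1`

The bonds that change lie among three atoms, C1, N6 and O9, and at the saddle point these reacting atoms form a ring of three atoms. In the reactant `OC1C[N:6]2[O:9][CH:1]2N1` N6 is bonded to O9 and to C1, and O9 is bonded to C1 as well. C1 also carries the ring nitrogen that bears a hydrogen, and N6 is joined to a methylene group next to the carbon with the hydroxyl group.

What has to happen on the way to `O[C@H]1C[N-:6][O:9][CH:1]=[NH+]1`? C1-N6 breaks. As drawn, N6 is left with a negative formal charge, still bonded to O9, and C1 becomes doubly bonded to the neighbouring nitrogen, which takes a positive formal charge. O9 now bridges N6 and C1 in a six-membered ring.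

Where were the structures found? The saddle point and the minima on both sides of it were optimised at B3LYP-D3(BJ)/def2-SVP in the gas phase. Every other level enters as an energy evaluation on those same structures. The convention for what comes next: the level is B3LYP-D3(BJ)/def2-SVP in the gas phase and the energies are given in electronic energy, unless something else is named; a barrier is counted from the minimum at the reactant end of the path.

How much does the height of this one saddle point move when the level is exchanged, and in which direction? The dispersion-free relative of the geometry's own level is taken up at the start, and going from B3LYP-D3(BJ)/def2-SVP to B3LYP/def2-SVP//B3LYP-D3(BJ)/def2-SVP, in electronic energy in the gas phase, moves the barrier, counted from the minimum at the reactant end of the path, by 0.3 kcal/mol, which counts as about the same.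

What does the next level in the row do to it? Here going from B3LYP-D3(BJ)/def2-SVP to M06-2X/def2-TZVP//B3LYP-D3(BJ)/def2-SVP, in electronic energy in the gas phase, raises the barrier, counted from the minimum at the reactant end of the path, by 6.9 kcal/mol.

And the last of the three? For it, going from B3LYP-D3(BJ)/def2-SVP to ωB97M-V/def2-TZVP//B3LYP-D3(BJ)/def2-SVP, in electronic energy in the gas phase, raises the barrier, counted from the minimum at the reactant end of the path, by 4.6 kcal/mol.

How high, then, is the climb itself under each of these names? In the calculation, with the saddle point and the minima on both sides kept as optimised at B3LYP-D3(BJ)/def2-SVP, the barrier in electronic energy above the minimum at the reactant end of the path in the gas phase comes to 34.0 kcal/mol at B3LYP-D3(BJ)/def2-SVP, 34.2 kcal/mol at B3LYP/def2-SVP, 40.8 kcal/mol at M06-2X/def2-TZVP and 38.5 kcal/mol at ωB97M-V/def2-TZVP.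

What does the ring opening cost between its two end points? The geometry's own level yields a reaction energy of 12.6 kcal/mol in electronic energy between the minima at the two ends of the path at B3LYP-D3(BJ)/def2-SVP in the gas phase. Next in the row stands a reaction energy of 13.4 kcal/mol in electronic energy between the minima at the two ends of the path at B3LYP/def2-SVP//B3LYP-D3(BJ)/def2-SVP in the gas phase. The third entry is a reaction energy of 21.1 kcal/mol in electronic energy between the minima at the two ends of the path at M06-2X/def2-TZVP//B3LYP-D3(BJ)/def2-SVP in the gas phase. The row closes with a reaction energy of 20.4 kcal/mol in electronic energy between the minima at the two ends of the path at ωB97M-V/def2-TZVP//B3LYP-D3(BJ)/def2-SVP in the gas phase.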